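Both paths start from the same two molecules. One is the five-membered ring `C1C[N+:7]([O-:3])=[CH:9]C1`: N7 carries a formal plus charge, O3 sits on it with a formal minus charge, and N7 is double-bonded to C9. C9 has one hydrogen, and the other three ring atoms are methylene carbons. The second molecule is the alkene `C[C:6](C)=[CH2:4]`, with two methyl groups on C6 and a bare methylene end at C4. Keep these labels straight, as they mean the same atoms on both paths.

The paths also share their outline. O3 and C9 are the nitrone atoms that take on new bonds, and C6 and C4 are the alkene atoms at the other end of those bonds. Two bonds form on either path. C9-N7 drops to a single bond, and so does C6-C4. The reacting atoms form a ring of five atoms at the transition state. Each drawn product holds a new five-membered ring built from O3, N7, C9, C4 and C6, and this ring shares N7 and C9 with the old one.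

The fork is about which alkene end meets which nitrone atom. On the substituted carbon at carbon path, drawn as `C1C[N+:7]([O-:3])=[CH:9]C1.C[C:6](C)=[CH2:4]>>C[C:6]1(C)[C@@H:9]2CCC[N:7]2[O:3][CH2:4]1`, C9-C6 forms and O3-C4 forms, which ends at `CC1(C)CON2CCC[C@H]21`. On the substituted carbon at oxygen path, drawn as `C1C[N+:7]([O-:3])=[CH:9]C1.C[C:6](C)=[CH2:4]>>C[C:6]1(C)[O:3][N:7]2CCC[C@@H:9]2[CH2:4]1`, C9-C4 forms and O3-C6 forms, which ends at `C[C:6]1(C)[CH2:4][C@H:9]2CCC[N:7]2[O:3]1`, with both methyl groups on the carbon bound to O3.

Open questions for this pair. How far have the new bonds come at each transition state? Do the two bonds of a pair move evenly? How high is each barrier, and which path does the calculation favour? How do the two products compare?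

To track the new bonds, I need the measure: the bond orders are of Wiberg's kind, in the IAO basis, at B3LYP-D3(BJ)/def2-SVP.

Take the substituted carbon at carbon path. Here C9-C6 stands at 42% of its change in bond order at the transition state of the substituted carbon at carbon path, and O3-C4 stands at 42% of its change in bond order. Do these two keep pace? O3-C4 and C9-C6 are about equally far along at the transition state of the substituted carbon at carbon path, and the calculation finds a synchronicity of 0.99 at the transition state of the substituted carbon at carbon path.

Now the substituted carbon at oxygen path, where O3 meets C6 and C9 meets C4. For this pair, C9-C4 stands at 43% of its change in bond order at the transition state of the substituted carbon at oxygen path, and O3-C6 stands at 35% of its change in bond order. The optimised structure has a synchronicity of 0.90 at the transition state of the substituted carbon at oxygen path.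

Next, how high does each path go? What follows is electronic energy at ωB97M-V/def2-TZVP on geometries from B3LYP-D3(BJ)/def2-SVP in the gas phase, with each barrier counted from the separated molecules, wherever nothing else is named. Setting the two saddle points against the shared starting molecules, from the substituted carbon at carbon path to the substituted carbon at oxygen path the barrier in electronic energy above the separated molecules at ωB97M-V/def2-TZVP//B3LYP-D3(BJ)/def2-SVP in the gas phase goes down by 4.3 kcal/mol, from 17.8 kcal/mol to 13.5 kcal/mol. On that gap, the substituted carbon at oxygen path is favoured over the substituted carbon at carbon path, of the paths computed.

Where do the two transition states differ? Start with the overall progress of the new bonds: the mean share of their change in bond order that the two forming bonds have made at the transition state of the substituted carbon at carbon path, 42%, and that at the transition state of the substituted carbon at oxygen path, 39%, are about the same. Then the place of each saddle point on its path: the transition state of the substituted carbon at carbon path is central, while the transition state of the substituted carbon at oxygen path is early. How evenly do the new bonds move on each path? The synchronicity at the transition state of the substituted carbon at oxygen path, 0.90, is smaller than that at the transition state of the substituted carbon at carbon path, 0.99.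

And the two products, set against the starting pair? The reaction energy in electronic energy between the separate, relaxed molecules of the two sides at ωB97M-V/def2-TZVP//B3LYP-D3(BJ)/def2-SVP in the gas phase on the substituted carbon at oxygen path, -34.9 kcal/mol, is lower than that on the substituted carbon at carbon path, -29.5 kcal/mol.

One last pair of barriers for later reference: the barrier in electronic energy above the separated molecules at B3LYP-D3(BJ)/def2-SVP in the gas phase on the substituted carbon at carbon path, 12.6 kcal/mol, is higher than that on the substituted carbon at oxygen path, 8.2 kcal/mol.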